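`FC(F)(F)[C:8]#[N+:1][O-:7].FC(F)[C:4](C(F)(F)F)=[O:3]`

Both reactions use the same partner, `[O:3]=[C:4](C(F)F)C(F)(F)F`, in which C4 carries a difluoromethyl group and a trifluoromethyl group and is double-bonded to O3. Both also use the same three-atom chain: C8 triple-bonded to N1, and O7 on N1. Drawn for the trifluoromethyl member, the step is `FC(F)(F)[C:8]#[N+:1][O-:7].FC(F)[C:4](C(F)(F)F)=[O:3]>>FC(F)[C@@:4]1(C(F)(F)F)[O:7][N:1]=[C:8](C(F)(F)F)[O:3]1`. In both reactions C8-O3 forms and O7-C4 forms. A ring of five atoms closes: C4, O3, C8, N1 and O7. O3-C4 drops to a single bond, and C8-N1 drops from the triple bond as drawn to a double bond.

One thing differs, the group on C8. That atom holds a hydrogen in `[CH:8]#[N+:1][O-:7]` and a trifluoromethyl group in `[O-:7][N+:1]#[C:8]C(F)(F)F`. C8 gains a bond in the step, and the change therefore sits directly on a reacting atom. What does this swap do to the barrier? What happens at the transition state, bond by bond? Where does each reaction end?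

The barrier comes first. What follows is electronic energy at ωB97M-V/def2-TZVP on geometries from B3LYP-D3(BJ)/def2-SVP in the gas phase wherever nothing else is named, with each barrier counted from the separated molecules. Going from the hydrogen member to the trifluoromethyl member raises the barrier in electronic energy above the separated molecules at ωB97M-V/def2-TZVP//B3LYP-D3(BJ)/def2-SVP in the gas phase by 1.2 kcal/mol, from 7.2 kcal/mol to 8.4 kcal/mol.

Now the transition states. By bond order is meant the Wiberg bond order in the IAO basis, by charge the IAO charge, at B3LYP-D3(BJ)/def2-SVP. The group stands on C8, and C8-O3 is the new bond at that atom. Does that distance differ between the members, and do the charges on the oxygens and on C4? The two members are about the same in the C8-O3 distance, the charge on O7, the charge on O3 and the charge on C4, all at the transition state.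

The other new bond joins O7 to C4, at the opposite side of the ring from the changed group. How long is it in each member? O7-C4 at the transition state of the trifluoromethyl member, 2.11 Å, is longer than that bond at the transition state of the hydrogen member, 2.06 Å.

How do the two new bonds compare inside one member? C8-O3 at the transition state of the hydrogen member, 1.98 Å, is shorter than O7-C4, 2.06 Å. Likewise, C8-O3 at the transition state of the trifluoromethyl member, 1.97 Å, is shorter than O7-C4, 2.11 Å.

What charge sits on C8 itself, the atom bearing the group? The charge on C8 at the transition state of the hydrogen member, 0.04 e, is more negative than that at the transition state of the trifluoromethyl member, 0.12 e.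

Where along the path do the two saddle points stand? The transition state is early in both members.

Where does the step end? The reaction energy in electronic energy between the separate, relaxed molecules of the two sides at ωB97M-V/def2-TZVP//B3LYP-D3(BJ)/def2-SVP in the gas phase for the hydrogen member, -44.8 kcal/mol, is higher than that for the trifluoromethyl member, -46.5 kcal/mol.

A second pair of barriers comes from the method behind the geometries. The hydrogen member has a 5.6 kcal/mol barrier in electronic energy above the separated molecules at B3LYP-D3(BJ)/def2-SVP in the gas phase for the hydrogen member. The trifluoromethyl member has a 6.6 kcal/mol barrier in electronic energy above the separated molecules at B3LYP-D3(BJ)/def2-SVP in the gas phase for the trifluoromethyl member.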